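Nothing here is taken on trust; the drawings come before any claim. `C[O:10][CH2:2][CH:6](N)[N:9](C)N` is the starting structure of the first reaction, and `O[c+]1[n-][cH:5][n:3][nH]1` is the starting structure of the second reaction.

Read the chain atom by atom. It is open, with no ring and no formal charge drawn. A methyl group sits on O10, and O10 is bonded to the methylene carbon C2. C2 is bonded to C6. C6 carries one hydrogen, a primary amino group and N9. N9 in turn carries a methyl group and an amino group of its own; the chain holds one nitrogen-nitrogen bond there.

Its product is `C[O:10][CH:6](N)[CH2:2][N:9](C)N`. Every group is still there, but two of them have changed carbons. O10, with its methyl group, now stands on C6, and N9, with its methyl and amino groups, now stands on C2. Four bonds change. C2-O10 breaks and C6-N9 breaks; C2-N9 forms and C6-O10 forms. The bond between C2 and C6 is drawn single on both sides, and the primary amino group stays on C6. At the saddle point the reacting atoms C2, C6, N9 and O10 form a ring of four atoms. What is new at the end is a carbon, C6, that bears an oxygen and a nitrogen where it bore two nitrogens, and a methylene carbon, C2, joined to nitrogen where it was joined to oxygen.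

Now the second starting structure. It is a ring of five atoms, two carbons and three nitrogens. One ring carbon bears a hydroxyl group and is drawn with a positive formal charge; the nitrogen next to it is drawn with a negative one. Then comes C5, which bears H5, then N3, which bears no hydrogen, then a nitrogen with one hydrogen that closes the ring back to the hydroxyl-bearing carbon.

Its product is `OC1=[N+]=[C-:5][NH:3]N1`. The ring of five and the hydroxyl group are both still there. C5-H5 breaks and N3-H5 forms: one hydrogen passes from a ring carbon to the ring nitrogen beside it. In the product C5 is drawn bare of hydrogen and with a negative formal charge, the nitrogen between the two ring carbons is drawn positive with a double bond to each of them, and N3 and its nitrogen neighbour each bear one hydrogen.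

The two are alike in some things. Each has the same atoms on both sides of its arrow, each rearranges them within one molecule, and in each the migrating group ends on the atom next to the one it left. Where they part is just as plain to read. The first reaction is an open chain with no charge drawn anywhere; the second reaction is a ring with a pair of formal charges drawn on both sides. The first reaction exchanges two groups, joined through oxygen and nitrogen, between two carbons, and changes four bonds; the second reaction moves a single hydrogen and changes two. The first reaction leaves every bond to hydrogen where it was; the second reaction trades one on carbon for one on nitrogen. The chain counts eight atoms other than hydrogen, the ring six. Held side by side, one or more of the bonds that form or break in the second reaction end at a hydrogen atom, in the first reaction none does; both start from one molecule and end as one.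

The level is ωB97M-V/def2-TZVP on geometries from B3LYP-D3(BJ)/def2-SVP in the gas phase throughout; each barrier is counted from the minimum at the reactant end of the path. A frequency calculation at B3LYP-D3(BJ)/def2-SVP gives the zero-point and thermal terms; the temperature is 298.15 K. From electronic energy to free energy, the first reaction's barrier in kcal/mol reads 81.3 (electronic energy), 76.6 (zero-point energy added), 77.4 (enthalpy), 75.3 (free energy, harmonic, 1 atm), 75.7 (free energy, low modes after Grimme, 1 M). The barrier of the second reaction, kind by kind, in kcal/mol: 79.1 (electronic energy), 75.0 (with zero-point energy), 75.0 (enthalpy), 75.0 (free energy, harmonic, 1 atm), 75.0 (free energy, low modes after Grimme, 1 M). A move of the standard state from 1 atm to 1 M changes neither free-energy barrier: one species goes in and one saddle point comes out in each reaction. Apart from the standard state, the last step moves the first reaction's barrier by +0.4 and the second's by 0.0 kcal/mol: the low modes' treatment after Grimme.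

For the exchange of groups in the chain and the hydrogen shift in the ring, the calculation finds that zero-point energy shifts the first reaction's barrier by -4.7 and the second reaction's by -4.1 kcal/mol; 0.6 kcal/mol lies between the two steps, and the lower one is the first reaction's. Bonds to hydrogen can be counted off the drawings. The chain has three on each of its two methyl groups, two on C2, one on C6 and two on each of its two amino groups. In the ring there is one on the hydroxyl oxygen, one on C5 and one on the nitrogen beside N3. Across the computed spectra, above 2,500 cm-1 the first reaction has thirteen modes in the reactant and thirteen at the saddle point, the second three and two; in both the first count equals the number of bonds to hydrogen atoms. Of the ring's three, C5-H5 breaks and N3-H5 forms. Sorted by the same mark, of the two zero-point steps the modes above 2,500 cm-1 give 0.0 in the first reaction and -4.8 kcal/mol in the second, 4.8 kcal/mol apart, the lower in the second reaction; all other modes together give -4.7 in the first and +0.7 kcal/mol in the second. Hydrogen shift beside group exchange: against the run of pairs of this kind, of which 79 in 100 show it, the reaction with a hydrogen among the atoms whose bonds form or break does not have the lower zero-point step.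

The exchange on C2 and C6, through its ring of four, has computed company to stand beside: -4.7 kcal/mol is the first reaction's zero-point step; the 2,894 reactions from one molecule with no hydrogen among the atoms whose bonds form or break, whose changing bonds close a ring of four, have a median of -1.9, with the first tenth at -3.3 and the last at -0.8 kcal/mol: it lies below the first. Likewise the passage of H5 from C5 to N3: -4.1 kcal/mol is the second reaction's zero-point step; the 624 reactions from one molecule, where a hydrogen goes from carbon to nitrogen, have a median of -3.9, with the first tenth at -4.9 and the last at -3.1 kcal/mol: it lies between the two tenths. With both rearrangements followed to the end, in electronic energy the first reaction's barrier is the higher by 2.2 kcal/mol; in free energy (low modes after Grimme, 1 M) the two lie within 1.0 kcal/mol of each other: the gap has closed to within that mark.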